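`C[C:4]#[N+:1][N-:5][C:2](c1ccoc1)=[O:9]`

A methyl group sits on C4 and a furan ring sits on C2; N1, N5 and O9 carry no group of their own. The step as drawn is `C[C:4]#[N+:1][N-:5][C:2](c1ccoc1)=[O:9]>>C[c:4]1[n:1][n:5][c:2](-c2ccoc2)[o:9]1`. As drawn, from left to right, this step is a ring closure of an N-acyl nitrile imine to a 1,3,4-oxadiazole.

The reactant is an open chain of five atoms with the two carbon groups on it. C4 carries the methyl group and is triple-bonded to N1, which bears a formal positive charge. N1 is singly bonded to N5, which bears a formal negative charge. N5 is singly bonded to C2, the carbonyl carbon, and C2 is double-bonded to O9. The furan ring is joined to C2 through a ring carbon that has no bond to the ring oxygen, and it is drawn the same on both sides of the arrow.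

C4 and O9 stand at the two ends of the chain, and the new bond C4-O9 closes it. One bond forms and none breaks, and the other changes are shifts of bond order along the chain. The product is a five-membered ring made of C4, N1, N5, C2 and O9, with its two nitrogens side by side and its formal charges gone. Written with alternating single and double bonds, this ring has C4-N1 as a double bond in place of the triple bond. N5-C2 rises to a double bond, and C2-O9 drops to a single bond. C4 now bears the methyl group and two ring atoms, and C2 bears the furan ring and two ring atoms.

Barriers from the reactant at its lowest located minimum, in electronic energy, in the gas phase, on geometries optimised at B3LYP-D3(BJ)/def2-SVP. -1.9 kcal/mol: by so much this step's barrier moves from B3LYP-D3(BJ)/def2-SVP, 7.0 kcal/mol, to ωB97M-V/def2-TZVP, 5.1 kcal/mol. Its class, 97 steps computed alike, has a median of -1.6 kcal/mol for that change, with eight of ten from -2.3 kcal/mol to -1.4 kcal/mol: this step lies inside that span. The barrier at B3LYP-D3(BJ)/def2-SVP with the class's median added came within 0.7 kcal/mol of the barrier at ωB97M-V/def2-TZVP in eight of ten or more of these steps: allow for as much on a next step of the class. This step's own sum, 5.4 kcal/mol, misses its barrier at ωB97M-V/def2-TZVP by 0.3 kcal/mol: within the allowance; with nothing added the two barriers lie 1.9 kcal/mol apart; this step is one of the 97 steps counted.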